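Student: Here is the step `c1coc([C:3]2=[CH:7][C@H:8]3O[C@@H:1]2[CH:9]=[CH:2]3)n1>>[CH:2]#[CH:9].c1coc(-[c:3]2[cH:1]o[cH:8][cH:7]2)n1`. Which bonds change in it, and what does its path look like?

Tutor: Start with the bonds, and take them one at a time. Two bonds have to break: C1-C9 and C8-C2. Nothing new joins two atoms that were apart in the reactant, so the list of bonds that form is empty. The remaining changes are changes of order. C1-C3 rises to a double bond, and C7-C8 rises to a double bond as well. C3-C7 drops to a single bond. C2-C9 rises to a triple bond.

Now read the reactant itself. C1 and C8 are the two bridgehead carbons, and the oxygen atom spans them. Two carbon bridges also run between them: C3 and C7 on one side, C9 and C2 on the other. Each of these bridges holds one double bond, C3-C7 on one side and C2-C9 on the other. The oxazole ring hangs on C3 through its carbon between oxygen and nitrogen, and its own bonds stand nowhere on the list of changes. C2 and C9 leave with their hydrogens as `C#C`. The fragment left behind is `c1coc(-c2ccoc2)n1`. That fragment holds a five-membered furan ring with the oxazole ring as its substituent.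

The step drawn here, read from left to right, is a retro-Diels-Alder loss of an alkyne from a 7-oxanorbornadiene to a furan.

That leaves three questions for the path. Where does the transition state lie? How high does it stand? Do the two breaking bonds go together, or one after the other?

To follow them we need two conventions. Unless something else is named, an energy here is an electronic energy at B3LYP-D3(BJ)/def2-SVP in the gas phase, and a barrier is counted from the minimum at the reactant end of the path. For the bonds, the bond orders are of Wiberg's kind, in the IAO basis and the charges are IAO charges.

Now watch the two carbon-carbon bonds on the climb, C1-C9 and C8-C2. At 24% of the stretch of the path in which the bonds change the electronic energy at B3LYP-D3(BJ)/def2-SVP in the gas phase is 23.4 kcal/mol above the minimum at the reactant end of the path, with C1-C9 at 1.76 Å (bond order 0.81), C8-C2 at 1.98 Å (0.71).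

Next comes the top of the path, and with it the question of where it lies. The transition state comes at 53% of the stretch of the path in which the bonds change, and judged by how far the bond changes have come, the transition state is central.

How high is that top? The calculation gives a 37.2 kcal/mol barrier in electronic energy above the minimum at the reactant end of the path at B3LYP-D3(BJ)/def2-SVP in the gas phase. Beside it stands a 41.9 kcal/mol barrier in electronic energy above the minimum at the reactant end of the path at ωB97M-V/def2-TZVP//B3LYP-D3(BJ)/def2-SVP in the gas phase.

What do C1-C9 and C8-C2 look like at this top? At 53% of the stretch of the path in which the bonds change the electronic energy at B3LYP-D3(BJ)/def2-SVP in the gas phase is 37.2 kcal/mol above the minimum at the reactant end of the path, with C1-C9 at 2.06 Å (bond order 0.43), C8-C2 at 2.26 Å (0.35).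

Back to the question of how the two breaking bonds share the path. Along the path the bonds change in one stage. C1-C9 is half changed at 50% of the stretch of the path in which the bonds change, and C8-C2 is half changed at 43% of that stretch.

Now look once more at the two bonds, on the other side of the top. At 100% of the stretch of the path in which the bonds change the electronic energy at B3LYP-D3(BJ)/def2-SVP in the gas phase is 21.3 kcal/mol above the minimum at the reactant end of the path, with C1-C9 at 2.58 Å (bond order 0.05), C8-C2 at 2.68 Å (0.05).

The point at 100% of that stretch is not the path's end: its energy stands 12.6 kcal/mol above the minimum at the product end of the path. The step has a reaction energy in electronic energy between the minima at the two ends of the path at B3LYP-D3(BJ)/def2-SVP in the gas phase that comes to 8.7 kcal/mol.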